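A: Start with the reactant as drawn, `N[CH2:4][CH2:9][O:3][CH:2]=[C:6]=[NH:5]`. O3 is an ether oxygen. On one side it carries the methylene C9, which is joined to the methylene C4, and C4 bears the primary amino group. On the other side O3 is bonded to C2, a carbon with one hydrogen that is doubly bonded to C6, and C6 is doubly bonded to N5, which carries a hydrogen.

B: And the product?

A: `[H]/[N:5]=[C:6](\[CH:2]=[O+:3]/[CH2-:9])[CH2:4]N`. C4 with its amino group now sits on C6. C9 stays on O3 as a terminal methylene drawn with a negative formal charge, and O3 is drawn with a positive one. N5 remains doubly bonded to C6 in the drawing.

B: So the aminomethyl group moves from one carbon to another. Name the bonds.

A: C4-C6 forms. C9-C4 breaks. In the drawing C2-C6 drops to a single bond, while O3 takes on a double bond to C2.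

B: Then my questions. Where on the path does the transition state lie? How high is it? Where do C4, C6 and C9 stand at points along the way?

A: Two conventions are needed for that. For energies, the level is B3LYP-D3(BJ)/def2-SVP in the gas phase and the energies are given in electronic energy, unless something else is named; a barrier is counted from the minimum at the reactant end of the path. For the bonds, the bond orders are of Wiberg's kind, in the IAO basis and the charges are IAO charges.

B: Begin near the reactant end. Look at C4 between its old partner C9 and its new partner C6.

A: The calculation finds that at 23% of the stretch of the path in which the bonds change the electronic energy at B3LYP-D3(BJ)/def2-SVP in the gas phase is 44.3 kcal/mol above the minimum at the reactant end of the path, with C4-C6 at 2.25 Å (bond order 0.11), C9-C4 at 1.91 Å (0.80).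

B: Now the top of the path. Where is it?

A: On that scale, the transition state lies at 56% of the stretch of the path in which the bonds change. Also, judged by how far the bond changes have come, the transition state is central.

B: Is there any intermediate stop for the migrating group?

A: In the computed profile the path has a single stage.

B: How do the two bonds to C4 pace themselves?

A: By the bond orders, C9-C4 reaches half of its change at 50% of the stretch of the path in which the bonds change, and C4-C6 reaches half of its change at 56% of that stretch.

B: And the height?

A: The saddle point stands for a barrier in electronic energy above the minimum at the reactant end of the path at B3LYP-D3(BJ)/def2-SVP in the gas phase that comes to 65.3 kcal/mol. A single-point energy on the same geometries yields a barrier in electronic energy above the minimum at the reactant end of the path at ωB97M-V/def2-TZVP//B3LYP-D3(BJ)/def2-SVP in the gas phase that comes to 70.3 kcal/mol.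

B: Last, go close to the product end and look again at C4 and its two carbon neighbours.

A: There, at 95% of the stretch of the path in which the bonds change the electronic energy at B3LYP-D3(BJ)/def2-SVP in the gas phase is 44.0 kcal/mol above the minimum at the reactant end of the path, with C4-C6 at 1.64 Å (bond order 0.90), C9-C4 at 2.42 Å (0.06).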